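The bonds at stake can be read off `C[C:3](C)=[O+:7][O-:5].C1COC(C[OH:6])O1>>C[C:3](C)([O:7][OH:5])[O:6]CC1OCCO1`. C3-O6 forms, O5-H6 forms, and O6-H6 breaks. The step drawn here, read from left to right, is a gas-phase addition of the O-H bond of a single water or alcohol molecule across a carbonyl oxide.

Take the partners one at a time. The carbonyl oxide is `C[C:3](C)=[O+:7][O-:5]`. Its reacting chain runs from C3 through O7 to O5. C3 is drawn with a double bond to O7, O7 carries the formal plus charge, and O5, at the end of the chain, carries the formal minus charge. C3 bears two methyl groups and no hydrogen.

The alcohol is `[OH:6]CC1OCCO1`. O6 carries H6 and sits on a methylene group, which makes this a primary alcohol. That methylene group is attached to a five-membered ring of three carbons and two oxygens, at the ring carbon that stands between the two ring oxygens. The reacting oxygen therefore has the ring one carbon away from it, and the ring is drawn the same on both sides of the arrow.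

Now the bookkeeping, bond by bond. C3-O6 forms, and this joins the oxygen of the alcohol to the central carbon of the carbonyl oxide. O6-H6 breaks, so O6 gives up its hydrogen as it takes on C3. O5-H6 forms, and the same hydrogen ends up on the terminal oxygen of the chain. C3-O7 drops to a single bond.

The product is `C[C:3](C)([O:7][OH:5])[O:6]CC1OCCO1`. Both formal charges are gone from the drawing, and two molecules have become one, with every atom of both partners still present. C3 now has four neighbours, all held by single bonds: its two methyl groups, O7 and O6. O7 stays bonded to O5, and O5 carries the former H6, so the end of the old chain is now a hydroperoxide group. O6 stays on its methylene group, and the five-membered ring hangs from that methylene group as it did in the alcohol.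

Counted from the complex of the two partners, the energies are electronic, at B3LYP-D3(BJ)/def2-SVP in the gas phase; how far a bond has come is measured by the share made of its change in Wiberg bond order from end to end of the path. This step's barrier is 10.2 kcal/mol and its reaction energy -22.3 kcal/mol. The saddle point has C3-O6 at 2.07 Å (bond order 0.30), O5-H6 at 1.30 Å (bond order 0.38) and O6-H6 at 1.15 Å (bond order 0.50). On the mean the three forming and breaking bonds have come 32% of their way at the saddle point; the 79 steps of its class computed alike show a median of 27%, eight of ten between 20% and 32%: this step lies at the upper edge of that span, within a point of its end. Cut in two at their median reaction energy, -31.0 kcal/mol, these steps part so: the more downhill half has its saddle points at a median of 23%, the other half at 29%: in this class the bonds have come less far at the saddle points of the more downhill steps; this step is of the less downhill half. Taken class by class, 167 classes computed alike: the classes' saddle points lie at a median of 26% in the third with the most downhill median reaction energies (-107.9 kcal/mol to -35.0 kcal/mol), 39% in the middle third, 51% in the third at the uphill end (-7.8 kcal/mol to +38.4 kcal/mol); this step's class, at -31.0 kcal/mol, belongs to the middle third; for related steps textbooks know this direction, the more downhill the earlier the saddle point, as the Hammond postulate. Eight of ten or more of the steps of this step's class keep within 7 points of its median; allow for as much on a next step of the class; less far the more downhill that next step is.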